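On the alkene `CCC[C:9](C)=[CH2:1]`, C9 carries a methyl group and a propyl group, and C1 is a bare methylene end. On the other molecule, `[CH:4]#[N+:6][NH-:3]`, C4 carries one hydrogen, N3 carries one hydrogen and the formal negative charge, and N6 between them carries the formal positive charge. The step as drawn is `[CH:4]#[N+:6][NH-:3].CCC[C:9](C)=[CH2:1]>>CCC[C@:9]1(C)[CH:4]=[N:6][NH:3][CH2:1]1`.

As drawn, from left to right, this step is a 1,3-dipolar cycloaddition of a nitrile imine to an alkene.

Which bonds change? Two bonds form, C4-C9 and N3-C1, while C9-C1 drops to a single bond and C4-N6 drops from a triple to a double bond. The product `CCC[C@]1(C)C=NNC1` holds a five-membered ring.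

How high should the barrier be? The forecaster reasoned, probably mistakenly, that the alkyl groups on C9 make that carbon the more nucleophilic end, which in such an alkene is normally the methylene carbon, C1. It reasoned that the same groups sit in the way of the incoming C4. The forecaster expected a barrier somewhat higher than for an alkene without those groups. It judged the parent nitrile imine a very reactive dipole, and it expected that reactivity to keep the barrier down.

What should the whole step release? The forecaster reasoned that nitrile imines are high-energy species and that turning pi bonds into sigma bonds in a stable ring sets much energy free. It expected the ring with its quaternary carbon to give some of that energy back.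

Where does the saddle point stand? For this step, the level is ωB97M-V/def2-TZVP//B3LYP-D3(BJ)/def2-SVP in the gas phase, the energies are given in electronic energy and a barrier is counted from the separated molecules, unless something else is named. The calculation finds an 11.4 kcal/mol barrier in electronic energy above the separated molecules at ωB97M-V/def2-TZVP//B3LYP-D3(BJ)/def2-SVP in the gas phase. The blind forecast of 13.0 kcal/mol for the barrier in electronic energy above the separated molecules at ωB97M-V/def2-TZVP//B3LYP-D3(BJ)/def2-SVP in the gas phase lies 1.6 kcal/mol over the calculated value and counts as a hit.

Which kind of energy is meant? Next on the ladder of energies comes a 12.6 kcal/mol barrier in electronic energy with zero-point energy above the separated molecules at ωB97M-V/def2-TZVP//B3LYP-D3(BJ)/def2-SVP in the gas phase. The enthalpy of activation is the heat taken up at constant pressure in going from the separated molecules to the saddle point. For this step it comes to a 12.0 kcal/mol barrier in enthalpy above the separated molecules at ωB97M-V/def2-TZVP//B3LYP-D3(BJ)/def2-SVP in the gas phase. The first free-energy figure is a 24.2 kcal/mol barrier in free energy (harmonic, 1 atm) above the separated molecules at ωB97M-V/def2-TZVP//B3LYP-D3(BJ)/def2-SVP in the gas phase. A separate treatment of the low modes yields a 24.4 kcal/mol barrier in free energy (low modes after Grimme, 1 atm) above the separated molecules at ωB97M-V/def2-TZVP//B3LYP-D3(BJ)/def2-SVP in the gas phase. The standard state is the remaining choice, and it brings a 22.3 kcal/mol barrier in free energy (harmonic, 1 M) above the separated molecules at ωB97M-V/def2-TZVP//B3LYP-D3(BJ)/def2-SVP in the gas phase and a 22.5 kcal/mol barrier in free energy (low modes after Grimme, 1 M) above the separated molecules at ωB97M-V/def2-TZVP//B3LYP-D3(BJ)/def2-SVP in the gas phase.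

What do other levels say? Level after level on the same structures (the saddle point and the minima on both sides, from B3LYP-D3(BJ)/def2-SVP), the barrier in electronic energy above the separated molecules in the gas phase reads 8.2 kcal/mol at B3LYP-D3(BJ)/def2-SVP, 11.3 kcal/mol at ωB97X-D/6-311+G(d,p), 13.2 kcal/mol at ωB97X-D/def2-TZVP and 11.4 kcal/mol at ωB97M-V/def2-TZVP. Taken one at a time, going from B3LYP-D3(BJ)/def2-SVP to ωB97X-D/6-311+G(d,p)//B3LYP-D3(BJ)/def2-SVP, in electronic energy in the gas phase, raises the barrier, counted from the separated molecules, by 3.1 kcal/mol. In the same way, going from B3LYP-D3(BJ)/def2-SVP to ωB97X-D/def2-TZVP//B3LYP-D3(BJ)/def2-SVP, in electronic energy in the gas phase, raises the barrier, counted from the separated molecules, by 5.0 kcal/mol.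

The medium is the remaining question. The barrier, counted from the separated molecules, rises by 1.4 kcal/mol on the way from the gas phase into a conductor-like polarizable continuum model of toluene, at B3LYP-D3(BJ)/def2-SVP, in electronic energy, and the barrier, counted from the separated molecules, moves by 0.4 kcal/mol on the way from the gas phase into the SMD (solvation model based on density) continuum model of toluene, at B3LYP-D3(BJ)/def2-SVP, in electronic energy: the two values count as about the same. The barrier, counted from the separated molecules, rises by 2.4 kcal/mol on the way from the gas phase into a conductor-like polarizable continuum model of acetonitrile, at B3LYP-D3(BJ)/def2-SVP, in electronic energy, and the barrier, counted from the separated molecules, rises by 1.4 kcal/mol on the way from the gas phase into the SMD (solvation model based on density) continuum model of acetonitrile, at B3LYP-D3(BJ)/def2-SVP, in electronic energy.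

Where does the step lead? The whole step carries a reaction energy that comes to -65.7 kcal/mol in electronic energy between the separate, relaxed molecules of the two sides at ωB97M-V/def2-TZVP//B3LYP-D3(BJ)/def2-SVP in the gas phase. The blind forecast of -46.0 kcal/mol for the reaction energy in electronic energy between the separate, relaxed molecules of the two sides at ωB97M-V/def2-TZVP//B3LYP-D3(BJ)/def2-SVP in the gas phase lies 19.7 kcal/mol over the calculated value. The path itself has a reaction energy that comes to -61.0 kcal/mol in electronic energy between the minima at the two ends of the path at ωB97M-V/def2-TZVP//B3LYP-D3(BJ)/def2-SVP in the gas phase. The same path has a reaction energy that comes to -54.0 kcal/mol in electronic energy between the minima at the two ends of the path at B3LYP-D3(BJ)/def2-SVP in the gas phase.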